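The bonds to make and to break between labelled atoms stand in the reaction as drawn, `C/[N:1]=[C:6](\C1CCC1)[N:4]=[N+:8]=[N-:7]>>C[n:1]1[c:6](C2CCC2)[n:4][n:8][n:7]1`. The step drawn here, read from left to right, is an azide-tetrazole ring closure. N1-N7 is the one bond that is new on the product side, and the drawing shows no bond gone outright between two atoms. N1-C6 drops to a single bond. C6-N4 rises to a double bond, and N4-N8 drops to a single bond. The reactant is an open chain of carbon and nitrogen atoms, with the cyclobutyl group as its one ring. N1 carries a methyl group and stands as the imine nitrogen, double-bonded to C6. C6 carries the cyclobutyl group and, through N4, the azide group, whose three nitrogens run N4, N8, N7. Formal charges sit in that azide group, a plus on N8 and a minus on N7, the terminal nitrogen. The product is a neutral tetrazole, with no formal charge as drawn. Its new ring has five members, four nitrogens and one carbon. Its atoms run in the order N1, C6, N4, N8, N7. Each reaction energy is taken between the reactant and the product, each at its lowest located minimum; electronic energies in the gas phase are used throughout; both levels are run on one set of geometries, from B3LYP-D3(BJ)/def2-SVP. For this step the calculation gives a reaction energy of -16.8 kcal/mol at B3LYP/def2-SVP and of -17.2 kcal/mol at B3LYP-D3(BJ)/def2-SVP: a shift of -0.4 kcal/mol. Within the class, over 401 counted steps, the shift has a median of -0.8 kcal/mol, eight of ten from -1.2 kcal/mol to -0.3 kcal/mol; this step, one of those counted, lies inside that span. As to a further step of the class, the reaction energy at B3LYP-D3(BJ)/def2-SVP is estimated as the one at B3LYP/def2-SVP less 0.8 kcal/mol, allowing 0.5 kcal/mol, that span's farthest reach from its median; the margin tells how well the one level can stand in for the other in this class, not how accurate either is. Applied to this step, the rule turns -16.8 kcal/mol into -17.6 kcal/mol (less 0.8 kcal/mol); the calculation at B3LYP-D3(BJ)/def2-SVP has -17.2 kcal/mol, a gap of 0.4 kcal/mol, inside the margin.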